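In `C[C:2]1(C)[CH:3]=[CH:1][C:6](C2OCCO2)=[CH:8][S:4]1` two methyl groups sit on C2, the carbon bonded to S4, and a 1,3-dioxolan-2-yl group sits on C6. In `CC[C:6]1=[CH:8][S:4][C:2](C)(C)[CH:3]=[CH:1]1` the methyl groups stand where they stood and an ethyl group takes the place on C6. Each reactant holds a six-membered ring of one sulfur and five carbons. The drawn reaction of the 1,3-dioxolan-2-yl member is `C[C:2]1(C)[CH:3]=[CH:1][C:6](C2OCCO2)=[CH:8][S:4]1>>C[C:2](C)=[CH:3]/[CH:1]=[C:6](/C1OCCO1)[CH:8]=[S:4]`, and that of the ethyl member is `CC[C:6]1=[CH:8][S:4][C:2](C)(C)[CH:3]=[CH:1]1>>CC/[C:6]([CH:8]=[S:4])=[CH:1]/[CH:3]=[C:2](C)C`. S4-C2 breaks and the ring opens. S4-C8, C2-C3 and C1-C6 each rise to a double bond, while C3-C1 and C6-C8 each drop to a single bond.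

Where does the change sit? C6 is bonded to C8 and C1. C8 is bonded to S4, and C1 is bonded to C3, which is bonded to C2. The varied group sits on neither S4 nor C2, and on no atom bonded to either.

What should such a group do to the barrier? The forecaster judged C6 remote from the breaking bond. The forecaster reasoned that the ethyl group would act alike on the reactant and the transition state, with a net effect close to nil. The forecaster pictured the 1,3-dioxolan-2-yl group as a weak inductive acceptor that might draw density along the ring towards itself. That pull should be tiny from so remote a position, and it would be partly offset in the reactant. The forecaster concluded that the two barriers would be about the same, with the 1,3-dioxolan-2-yl member perhaps slightly lower.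

Energies are given in electronic energy at ωB97M-V/def2-TZVP//B3LYP-D3(BJ)/def2-SVP in the gas phase, unless something else is named, and a barrier is counted from the reactant at its lowest located minimum. The blind forecast that the two barriers would come out about the same does not hold: the barrier in electronic energy above the reactant at its lowest located minimum at ωB97M-V/def2-TZVP//B3LYP-D3(BJ)/def2-SVP in the gas phase for the 1,3-dioxolan-2-yl member, 31.6 kcal/mol, is lower than that for the ethyl member, 32.9 kcal/mol. As for the size of the difference, the blind forecast of 0.5 kcal/mol for the gap between the two barriers in electronic energy above the reactant at its lowest located minimum at ωB97M-V/def2-TZVP//B3LYP-D3(BJ)/def2-SVP in the gas phase came out 0.8 kcal/mol too small.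

In the calculation, the barrier in electronic energy above the reactant at its lowest located minimum at ωB97M-V/def2-TZVP//B3LYP-D3(BJ)/def2-SVP in the gas phase of the 1,3-dioxolan-2-yl member lies 1.3 kcal/mol below that of the ethyl member.

What does each transition state look like at the bond that breaks? The bond to look at is S4-C2, the one bond drawn as broken in both members. S4-C2 at the transition state of the 1,3-dioxolan-2-yl member, 2.69 Å, is longer than that bond at the transition state of the ethyl member, 2.64 Å. The transition state is late in both members.

And the charges on the two atoms of that bond? By bond order is meant the Wiberg bond order in the IAO basis, by charge the IAO charge, at B3LYP-D3(BJ)/def2-SVP. The two members are about the same in the charge on S4 and the charge on C2, all at the transition state.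

Where does the step end? Each member ends in an open chain, `C[C:2](C)=[CH:3]/[CH:1]=[C:6](\[CH:8]=[S:4])C1OCCO1` and `CC/[C:6]([CH:8]=[S:4])=[CH:1]/[CH:3]=[C:2](C)C`, with S4 doubly bonded to C8. The reaction energy in electronic energy between the reactant and the product, each at its lowest located minimum at ωB97M-V/def2-TZVP//B3LYP-D3(BJ)/def2-SVP in the gas phase for the 1,3-dioxolan-2-yl member, 18.9 kcal/mol, is higher than that for the ethyl member, 17.5 kcal/mol.

How do the two barriers stand at the level of the geometries? The barrier in electronic energy above the reactant at its lowest located minimum at B3LYP-D3(BJ)/def2-SVP in the gas phase for the ethyl member, 24.5 kcal/mol, and that for the 1,3-dioxolan-2-yl member, 24.0 kcal/mol, are about the same.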